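`CCO[c:6]1nc[cH:8][n:5][n:4]1.CC(C)(F)[C:3]#[CH:9]`

C6-C3 and C8-C9 have to be made and C6-N4 and N5-C8 have to be broken in `CCO[c:6]1nc[cH:8][n:5][n:4]1.CC(C)(F)[C:3]#[CH:9]>>CCO[c:6]1nc[cH:8][cH:9][c:3]1C(C)(C)F.[N:5]#[N:4]`. The step drawn here, read from left to right, is a Diels-Alder reaction of a triazine or pyridazine with an alkyne in which dinitrogen leaves in the same kinetic step. From the saddle point the path followed at this level leads down to the aromatic ring and dinitrogen and passes the bicyclic adduct's geometry without stopping at a minimum. The triazine `CCO[c:6]1nc[cH:8][n:5][n:4]1` is a six-membered ring with three nitrogen atoms. N4 and N5 are neighbours in that ring and stand between C6 and C8, which lie opposite each other across it. The other way round, C6 and C8 are linked through an unlabelled nitrogen atom and an unlabelled carbon atom bearing hydrogen. C6 carries an ethoxy group, attached through its oxygen, and C8 carries a hydrogen. The alkyne `[CH:9]#[C:3]C(C)(C)F` has a terminal carbon, C9, with one hydrogen, and an inner carbon, C3, which bears a carbon holding a fluorine atom and two methyl groups. The new bonds join the two carbons that carry substituents, C3 and C6, and the two that carry hydrogen, C8 and C9. N4-N5, a ring bond of the triazine, is the triple bond of `N#N`, and C3-C9, a triple bond in the alkyne, is a ring bond of `CCO[c:6]1nc[cH:8][cH:9][c:3]1C(C)(C)F`. That product is a pyridine, its ring holding one nitrogen atom, in which the ethoxy group on C6 and the fluorine-bearing group on C3 stand on neighbouring ring atoms. Barriers from the separated molecules, in electronic energy, in the gas phase, on geometries optimised at B3LYP-D3(BJ)/def2-SVP. This step's barrier reads 19.6 kcal/mol at B3LYP-D3(BJ)/def2-SVP and 25.2 kcal/mol at B3LYP-D3(BJ)/def2-TZVP, a move by +5.6 kcal/mol. Over 296 steps of the class, computed alike, that change has a median of +3.5 kcal/mol; its middle eight tenths run from +2.7 kcal/mol to +5.0 kcal/mol: this step lies over the upper end of that span. What carries over to a next step computed alike is the barrier at B3LYP-D3(BJ)/def2-SVP plus the class's median, with an allowance of 1.5 kcal/mol, as an estimate of the barrier at B3LYP-D3(BJ)/def2-TZVP: it held in eight of ten or more of these steps. By themselves this step's two barriers differ by 5.6 kcal/mol; the median puts the sum at 23.1 kcal/mol, a distance of 2.1 kcal/mol: outside the allowance. The 296 steps counted include this step.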